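`C[N+:7]([B-:6](F)(F)[CH2:9][C:1](c1ccc(Br)cc1)=[CH2:5])=[CH2:4]`

C5-C4 has to be made and C9-B6 has to be broken in `C[N+:7]([B-:6](F)(F)[CH2:9][C:1](c1ccc(Br)cc1)=[CH2:5])=[CH2:4]>>C[N:7]([B:6](F)F)[CH2:4][CH2:5][C:1](c1ccc(Br)cc1)=[CH2:9]`. The step drawn here, read from left to right, is a transfer of the allyl group from boron to the imine carbon within the adduct of an allylborane with an imine, over a ring of six, giving an aminoborane.

The reactant is that adduct, and its boron, B6, has four bonds: to two fluorines, to the methylene carbon C9 of the allyl group, and to the nitrogen N7. B6 bears the formal negative charge and N7 the formal positive charge. Besides B6, N7 carries a methyl group and a double bond to C4, the imine carbon, which is a bare methylene. From C9 the allyl group runs on to C1, which bears a para-bromophenyl group and a double bond to the terminal methylene C5. C4 and C5 each carry two hydrogens.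

The new bond C5-C4 joins the terminal carbon of the allyl group to the imine carbon, and C9-B6 breaks at the other end of the allyl group. C5-C1 drops to a single bond, C1-C9 rises to a double bond, and N7-C4 drops to a single bond. At the saddle point the six reacting atoms B6, N7, C4, C5, C1 and C9 form a ring in a chair shape.

The product is an open chain with a new two-carbon link, C4 and C5, between N7 and C1. C9 is now the terminal methylene of the double bond on C1, and B6, with its two fluorines and N7, has three bonds; neither B6 nor N7 bears a formal charge.

The geometries come from B3LYP-D3(BJ)/def2-SVP; the barriers, electronic energies in the gas phase, count from the reactant at its lowest located minimum. Between B3LYP-D3(BJ)/def2-SVP and ωB97M-V/def2-TZVP this step's barrier moves by +3.4 kcal/mol: from 3.6 kcal/mol to 7.0 kcal/mol. In its class 192 steps are computed alike, median move +3.8 kcal/mol; the middle eight tenths reach from +2.8 kcal/mol to +4.7 kcal/mol: this step lies inside that span. Take what B3LYP-D3(BJ)/def2-SVP gives for the barrier of a next step computed alike, add the class's median, and the result estimates the ωB97M-V/def2-TZVP barrier within an allowance of 1.0 kcal/mol: in eight of ten cases or more a counted step stayed within the allowance. This step's own barriers, 3.6 kcal/mol at B3LYP-D3(BJ)/def2-SVP and 7.0 kcal/mol at ωB97M-V/def2-TZVP, differ by 3.4 kcal/mol; counting the median in, the sum is 7.4 kcal/mol, the distance 0.4 kcal/mol: within the allowance. This step is itself among the 192 steps counted.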